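Notes to self on one step: `C(#Cc1cccnc1)CCC[N:6]1CC=C(c2ccccc2)CC1.[CH3:8][Br:9]>>C(#Cc1cccnc1)CCC[N@+:6]1([CH3:8])CC=C(c2ccccc2)CC1.[Br-:9]`. The forecaster's first thought on seeing these structures was that the lone pair on the ring nitrogen N6 would attack the methyl carbon C8 from the rear and push out bromide. What happens here is a substitution of halide by a tertiary amine.

What is drawn: the amine sits in a six-membered ring with one carbon-carbon double bond, and a phenyl group stands on that double bond. The chain on N6 runs through three methylene groups to a carbon-carbon triple bond, and a pyridine ring stands on its far end. The bromomethane brings in C8 and Br9. Two bonds change: N6-C8 forms and C8-Br9 breaks. In the product N6 carries four carbon substituents and a positive charge, and Br9 is bromide.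

Barrier first. The forecaster reasoned that nothing around the two molecules would stabilise the separating charges, and it expected this to raise the barrier. The forecaster thought a tertiary amine would be a strong donor, and it expected bromide to be a good leaving group. The methyl carbon should be open to attack. It also thought the alkyl groups and the phenyl-bearing ring would help to stabilise the positive charge. The forecaster judged that these features would lower the barrier relative to ammonia-type nucleophiles.

Then the geometry. The forecaster expected a late transition state, with C8-Br9 stretched strongly beyond its normal length. N6-C8 should be fairly advanced, but it should stay clearly longer than in the product. The forecaster argued that repulsion at the tertiary nitrogen would keep that bond from getting too short.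

Now the calculation. The neural network potential OrbMol v2 supplied both energies and geometries. For the energies, gas-phase electronic energy is meant, measured from the two partners' complex, if nothing else is said. The step comes out with a barrier of 25.0 kcal/mol. The blind forecast of 19.0 kcal/mol for the barrier ended up 6.0 kcal/mol too low. A single starting conformer stands behind the barrier.

On to the bonds. Here, GFN2-xTB supplied the Wiberg bond orders and the charges. The saddle point carries N6-C8 with a bond order of 0.35 at the saddle, beside C8-Br9 with a bond order of 0.59.

Lengths next. The bond to the leaving bromine shows C8-Br9 at 1.94 Å at the reactant end of the path and C8-Br9 at 2.44 Å at the saddle point. The guess of 2.48 Å for C8-Br9 lay 0.04 Å too long. The new bond to nitrogen shows an N6-C8 distance of 1.50 Å at the path's end and N6-C8 at 1.99 Å at the saddle. The forecast of 2.08 Å for N6-C8 turned out 0.09 Å too long. The potential was trained to match ωB97M-V in def2-TZVPD.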